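I start with what is drawn. The reactant is `C=[CH:4][NH:1][C:3](N)=[C:9](C)C`. N1 carries one hydrogen and sits between two carbons. One is C4, the inner carbon of a vinyl group. The other is C3, which bears an amino group and a double bond to C9. C9 holds two methyl groups. The product is `[H]/[N:1]=[C:3](\N)[C:9](C)(C)[CH:4]=C`. There C9 is bonded to four carbons, and C4 is one of them. The vinyl group has moved over with its double bond where it was.

Now the bond list. C9-C4 forms. N1-C4 breaks. N1-C3 rises to a double bond. C3-C9 drops to a single bond. The reacting atoms are N1, C3, C9 and C4, and at the transition state they form a ring of four atoms.

Before any number, I note what a forecaster expected who saw only the structures. The forecaster pictured a pericyclic shift and expected a single transition state with no intermediate. It reasoned that C9 should be eager to attack C4. The forecaster thought that the bond from N1 to C4 would not stretch easily on its own, so it expected that bond to let go only once the new bond was largely in place. The forecaster argued that the amino group on C3 should support the leaving side, and it expected this to keep the barrier down. It reasoned that the quaternary carbon growing at C9 would add cost again. The forecaster judged the step neither strongly releasing nor strongly consuming energy, so it expected the transition state near the middle of the path.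

I need conventions before I walk. For energies: unless something else is named, an energy here is an electronic energy at B3LYP-D3(BJ)/def2-SVP in the gas phase, and a barrier is counted from the minimum at the reactant end of the path. For bonds: by bond order is meant the Wiberg bond order in the IAO basis.

I begin near the reactant end and watch the gap between C9 and C4 and the bond that still ties C4 to N1. 25% into the stretch of the path in which the bonds change, the electronic energy at B3LYP-D3(BJ)/def2-SVP in the gas phase stands at 37.0 kcal/mol above the minimum at the reactant end of the path; C9-C4 is 2.45 Å long (bond order 0.08), N1-C4 is 1.43 Å long (1.03).

Next I want the top. Where is it? The calculation says that the transition state lies at 65% of the stretch of the path in which the bonds change. On its position, the blind forecast that the transition state would be central holds: judged by how far the bond changes have come, the transition state is central.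

How high is it? The climb comes out as a 59.5 kcal/mol barrier in electronic energy above the minimum at the reactant end of the path at B3LYP-D3(BJ)/def2-SVP in the gas phase. Beside it stands a 57.7 kcal/mol barrier in electronic energy above the minimum at the reactant end of the path at ωB97M-V/def2-TZVP//B3LYP-D3(BJ)/def2-SVP in the gas phase. The blind forecast of 26.0 kcal/mol for the barrier in electronic energy above the minimum at the reactant end of the path at B3LYP-D3(BJ)/def2-SVP in the gas phase was 33.5 kcal/mol too low.

Now the two sigma bonds, each at its midpoint. In the calculation, C9-C4 is half changed at 58% of the stretch of the path in which the bonds change, and N1-C4 is half changed at 74% of that stretch. As for the sequence, the blind forecast that C9-C4 would change before N1-C4 along the path holds: along the path C9-C4 changes before N1-C4.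

What remains is the count of stages. The forecast that the path would run in one stage holds: the path has a single stage.

I finish at the product end and look again at the same two distances. 98% into the stretch of the path in which the bonds change, the electronic energy at B3LYP-D3(BJ)/def2-SVP in the gas phase stands at 22.6 kcal/mol above the minimum at the reactant end of the path; C9-C4 is 1.58 Å long (bond order 0.95), N1-C4 is 2.10 Å long (0.10).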